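`C[S@@:4](=[N:6]S(=O)(=O)c1ccoc1)[C:9](C)(C)[CH3:8]`

H8-N6 is the new bond to be made, and H8-C8 and C9-S4 are the two bonds that break, in the reaction `C[S@@:4](=[N:6]S(=O)(=O)c1ccoc1)[C:9](C)(C)[CH3:8]>>C[S:4][NH:6]S(=O)(=O)c1ccoc1.C[C:9](C)=[CH2:8]`. The step drawn here, read from left to right, is a syn elimination of a sulfilimine over five centres, the nitrogen taking the beta hydrogen, giving an alkene and a sulfenamide. The reactant is a sulfilimine built around S4, which bears a methyl group, the carbon C9 and a double bond to N6. C9 belongs to a tert-butyl group: it carries two methyl groups and C8, a third methyl carbon, and H8 is one of the hydrogens on C8. N6 carries a sulfonyl group, and the sulfur of that group is joined to a furan, a five-membered ring with one oxygen, with one ring carbon between the point of attachment and the ring oxygen. S4 is drawn as a stereocentre in the reactant; in the sulfenamide the same atom has no stereo mark. Read along the drawn chain, the five centres are H8, C8, C9, S4 and N6. H8 passes from C8 to N6: the H8-C8 bond breaks and the new H8-N6 bond forms. C9-S4 breaks as well. C8 and C9 leave as the alkene, in which C8-C9 rises to a double bond and C8 is a methylene end. The sulfur-nitrogen link, drawn double in the reactant, is drawn single in the sulfenamide, where N6 holds the former H8 and the sulfonyl group, and S4 holds the methyl group. Each barrier stands above the reactant at its lowest located minimum; every barrier here is an electronic energy at B3LYP-D3(BJ)/def2-SVP; no structure was relaxed in a solvent model: each such model acts on the gas-phase geometries as they are. From the gas phase to a conductor-like polarizable continuum model of acetonitrile this step's barrier goes from 17.7 kcal/mol to 21.1 kcal/mol; the shift with the change of medium is +3.4 kcal/mol. In the class as counted, 75 steps, the median shift of the barrier is +3.2 kcal/mol; eight of ten lie between +1.2 kcal/mol and +4.6 kcal/mol; this step, itself counted, lies within that span. For a further step that belongs to this class, add 3.2 kcal/mol to the value in the gas phase, and the result estimates that step's barrier in the conductor-like model of acetonitrile; the margin on that is 2.0 kcal/mol, the farthest that the span runs from its median; the margin tells how well the one medium's barrier can stand in for the other's, nothing on the continuum model's accuracy; more than half of the median shift is margin here (2.0 kcal/mol of 3.2 kcal/mol): the direction carries to a further step, the size much less so. Taking this step as the case, 17.7 kcal/mol plus 3.2 kcal/mol is 20.9 kcal/mol; the barrier computed in the conductor-like model of acetonitrile is 21.1 kcal/mol, a distance of 0.2 kcal/mol, inside the margin; the barrier in the gas phase, left as it is, lies 3.4 kcal/mol from the value computed in the conductor-like model of acetonitrile. B3LYP-D3(BJ)/def2-SVP puts this step's gas-phase barrier too low: on the same geometries ωB97M-V/def2-TZVP gives 31.0 kcal/mol.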